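Which bonds change in the step `CCC[N:5]1[C@H](C)[CH2:9]1>>CCC[NH+:5]1[C@H](C)[CH-:9]1`, and how high is its barrier? N5-H9 has to form and C9-H9 has to break. The class of this step gathers steps that start from one molecule, drawn from two public data sets and recomputed alike, in each of which, as here, a hydrogen-nitrogen bond forms and a carbon-hydrogen bond breaks. In the steps of one class the same bonds change and the same ones share an atom; the members have at most 9 non-hydrogen atoms. The reactant, `CCC[N:5]1[CH2:9][C@H]1C`, is a neutral aziridine: a three-membered ring of N5, C9 and one further carbon, a stereocentre that carries a methyl group. N5 bears a propyl group beside its two ring bonds. It has three bonds to carbon, none to hydrogen, and a formal charge of zero. C9 is a ring methylene carbon, bonded to N5 and to the stereocentre, and it bears H9 and one other hydrogen. N5 and C9 are directly bonded, and H9 passes between these two neighbouring ring atoms. The product, `CCC[NH+:5]1[CH-:9][C@H]1C`, is new in two places: N5 now bears the former H9 beside its three bonds to carbon and carries a formal positive charge, and C9 now bears a single hydrogen and a formal negative charge. Gas phase, electronic energies, barriers from the minimum at the reactant end of the path; the geometries come from B3LYP-D3(BJ)/def2-SVP. From B3LYP-D3(BJ)/def2-SVP to ωB97M-V/def2-TZVP this step's barrier goes from 67.4 kcal/mol to 66.3 kcal/mol: by -1.1 kcal/mol. Over 223 steps of the class, computed alike, that change has a median of -0.8 kcal/mol; its middle eight tenths run from -2.2 kcal/mol to +1.9 kcal/mol: this step lies inside that span. Here the allowance outweighs the class's median move, -0.8 kcal/mol; take the barrier at B3LYP-D3(BJ)/def2-SVP of a next step computed alike and add the median of its class; the barrier at ωB97M-V/def2-TZVP should lie within 2.7 kcal/mol of that: eight of ten or more of the counted steps lay inside. 1.1 kcal/mol is this step's miss with nothing added, 0.3 kcal/mol its miss with the median added (67.4 kcal/mol gives 66.6 kcal/mol, against 66.3 kcal/mol at ωB97M-V/def2-TZVP); the second is within the allowance. This step belongs to the 223 steps counted.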